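We begin at the reactant end of the path, with the molecule exactly as drawn, and we write the whole step on the board: `CC(=O)N(C)[C:9](/[CH:2]=[CH:3]\[CH:6]=[CH2:8])=[C:1]=O>>CC(=O)N(C)[C:9]1=[CH:2][CH:3]=[CH:6][CH2:8][C:1]1=O`. The step drawn here, read from left to right, is a six-electron ring closure of a dienylketene to a cyclohexa-2,4-dienone.

Let us read the left side atom by atom. C9 carries a nitrogen, and that nitrogen bears a methyl group and an acetyl group. C9 is also double-bonded to C1, and C1 is double-bonded to oxygen, so this end of the molecule is the ketene. The third bond at C9 goes to C2, and from there the chain runs on as C2, C3, C6 and C8, with double bonds at C2-C3 and C6-C8. C8 is a methylene end.

Now the right side. This molecule has a six-membered ring, all of carbon. Going round it we pass C1, C9, C2, C3, C6 and C8. Comparing the two drawings, we find one bond that forms, C1-C8, and none that breaks. C9-C2 rises to a double bond, and so does C3-C6. C1-C9, C2-C3 and C6-C8 each drop to a single bond. The nitrogen and its two groups appear in none of these changes, and the oxygen stays doubly bonded to C1.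

So what do we want to know? How high is the climb along this path? Where does the transition state lie? How many stages does the path have? And where along the way is the new bond half changed?

Two conventions go on the board ahead of any number. What follows is electronic energy at B3LYP-D3(BJ)/def2-SVP in the gas phase wherever nothing else is named, with each barrier counted from the minimum at the reactant end of the path. The bond orders are of Wiberg's kind, in the IAO basis.

The atoms to watch are C1 and C8, the ketene carbon and the methylene end of the chain, which the new bond has to join. 2% into the stretch of the path in which the bonds change, the electronic energy at B3LYP-D3(BJ)/def2-SVP in the gas phase stands at 1.8 kcal/mol above the minimum at the reactant end of the path; C1-C8 is 2.65 Å long (bond order 0.08).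

Now, where is the top of the climb? The transition state comes at 33% of the stretch of the path in which the bonds change. We look again at the same pair of atoms. 33% into the stretch of the path in which the bonds change, the electronic energy at B3LYP-D3(BJ)/def2-SVP in the gas phase stands at 3.2 kcal/mol above the minimum at the reactant end of the path; C1-C8 is 2.33 Å long (bond order 0.22). How does this transition state stand in terms of bond change? Judged by how far the bond changes have come, the transition state is early.

We can now write down the height. The step has a barrier in electronic energy above the minimum at the reactant end of the path at B3LYP-D3(BJ)/def2-SVP in the gas phase that comes to 3.2 kcal/mol. Right beside it goes a barrier in electronic energy above the minimum at the reactant end of the path at ωB97M-V/def2-TZVP//B3LYP-D3(BJ)/def2-SVP in the gas phase that comes to 6.1 kcal/mol.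

What about the number of stages? The path runs in one stage. And the new bond, where is it half changed? C1-C8 is half changed at 55% of the stretch of the path in which the bonds change.

Now we turn to C1 and C8 once again, on the product side of the top. 96% into the stretch of the path in which the bonds change, the electronic energy at B3LYP-D3(BJ)/def2-SVP in the gas phase stands at 25.1 kcal/mol below the minimum at the reactant end of the path; C1-C8 is 1.64 Å long (bond order 0.91). At 96% of that stretch the path is not yet at its end: the energy there lies 9.2 kcal/mol above the minimum at the product end of the path. For the step as a whole we write a reaction energy of -34.3 kcal/mol in electronic energy between the minima at the two ends of the path at B3LYP-D3(BJ)/def2-SVP in the gas phase.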